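`CCOC(=O)[C:4]1=[C:7](C)[CH2:2][C:8](=[O:3])[CH2:9]1`

C8 is the ketone carbon, bonded to O3, with a methylene group on each side, C2 and C9, and the ring's double bond C7-C4 carries a methyl group on C7 and the ethyl ester group on C4: `CCOC(=O)[C:4]1=[C:7](C)[CH2:2][C:8](=[O:3])[CH2:9]1>>CCOC(=O)[C:4]([C:7](C)=[CH2:2])=[CH2:9].[C-:8]#[O+:3]`. The step drawn here, read from left to right, is a cheletropic loss of carbon monoxide from a cyclic ketone to a diene. The reactant is an all-carbon five-membered ring with C2 joined to C7 and C9 joined to C4, so the two sides of C8 differ as drawn. Neither C4 nor C7 carries a hydrogen. C2-C8 breaks and C9-C8 breaks, which takes C8 and O3 out of the ring as carbon monoxide, drawn with a formal negative charge on C8 and a formal positive charge on O3. C8-O3 is a double bond in the ketone and a triple bond in carbon monoxide. In the remaining carbon chain, C2-C7 rises to a double bond, C4-C9 rises to a double bond, and C7-C4 drops to a single bond. The diene is open-chain, with C2 and C9 as its two methylene ends. A barrier is counted from the reactant at its lowest located minimum; the level is B3LYP-D3(BJ)/def2-SVP throughout, and the kind of energy is electronic; nothing was optimised in a solvent model: the gas-phase geometries are kept, and the energy in such a model is computed on them as they are. The barrier of this step is 56.0 kcal/mol in the gas phase, 58.6 kcal/mol in a conductor-like polarizable continuum model of acetonitrile; that makes a shift of +2.6 kcal/mol. Among the steps counted for the class, 453 in all, eight of ten shifts lie from +1.0 kcal/mol to +2.4 kcal/mol, around a median of +1.9 kcal/mol; this step, itself counted, lies above that span. Turning to a further step of this class, the estimate of the barrier in the conductor-like model of acetonitrile is the value in the gas phase plus 1.9 kcal/mol, plus or minus 0.9 kcal/mol, the span's greatest distance from the median; the margin is as wide as the shift scatters in the class and says nothing of a model's accuracy. Carried out on this step, the rule gives 56.0 kcal/mol plus 1.9 kcal/mol, that is 57.9 kcal/mol; the calculation in the conductor-like model of acetonitrile gives 58.6 kcal/mol; the gap, 0.7 kcal/mol, lies inside the margin; had nothing been added, 2.6 kcal/mol would lie between the two; a step past the span's end nearer the median may still be inside the margin, which goes by the longer side.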